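`c1ccc(O[C@@H:9]([CH2:1][CH:7]=[CH2:6])[CH:8]=[CH2:2])cc1>>c1ccc(O/[CH:9]=[CH:8]\[CH2:2][CH2:6][CH:7]=[CH2:1])cc1`

`COC(OC)[C@H:9]([CH2:1][CH:7]=[CH2:6])[CH:8]=[CH2:2]>>COC(OC)/[CH:9]=[CH:8]\[CH2:2][CH2:6][CH:7]=[CH2:1]`

One class holds both reactions shown: taken from left to right as drawn, either one is a Cope rearrangement.

The single change between the two structures is the group on C9: a phenoxy group, bound through its oxygen, in the phenoxy member, and a dimethoxymethyl group, bound through its central carbon, in the dimethoxymethyl member. On the left-hand side, each member is one molecule in which C9 bears that group, a hydrogen, a vinyl arm with the C8-C2 double bond, and an allyl arm in which the methylene carbon C1 is joined to C7, with the C6-C7 double bond at its end. On the right-hand side, each member is again one molecule, with a chain running from C9 through C8, C2, C6 and C7 to C1. In both reactions C6-C2 forms and C1-C9 breaks. C7-C1 rises to a double bond, C9-C8 rises to a double bond, C6-C7 drops to a single bond and C8-C2 drops to a single bond. The group sits directly on C9 on both sides: C9 is an atom whose bonds change, a saturated carbon joined to C1 on the left-hand side and a carbon of the C9-C8 double bond on the right-hand side.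

Lower means more negative or less positive, and a lower member is named only where the two differ by more than 1.0 kcal/mol; reactants and products keep their gas-phase structures, and the solvent model is applied to these in a single-point calculation; either member's reaction energy is a difference between the reactant and the product, each at its lowest located minimum: right-hand side less left-hand side; what is compared throughout is the electronic reaction energy at B3LYP-D3(BJ)/def2-SVP.

The phenoxy member has a reaction energy of -3.9 kcal/mol in the gas phase, the dimethoxymethyl member one of -0.7 kcal/mol; the difference comes to 3.2 kcal/mol, and the lower value belongs to the phenoxy member.

The reaction energies in a conductor-like polarizable continuum model of acetonitrile are -3.3 kcal/mol (the phenoxy member) and -0.6 kcal/mol (the dimethoxymethyl member): the phenoxy member is lower in reaction energy by 2.7 kcal/mol.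

The difference, the dimethoxymethyl member's reaction energy less the phenoxy member's, is itself a reaction energy: that of a formal exchange, the dimethoxymethyl member's reaction run forwards and the phenoxy member's run backwards.

As the medium changes, the phenoxy member's reaction energy shifts by +0.6 kcal/mol, the dimethoxymethyl member's by +0.1 kcal/mol; with its sign, the difference is +3.2 kcal/mol before and +2.7 kcal/mol after the change, 0.5 kcal/mol apart.

For 218 pairs from 172 reactions of the class, a reaction energy shifts by 0.3 kcal/mol in the median, a difference by 0.3 kcal/mol (sizes only); eight in ten differences change by 0.7 kcal/mol at most; of 157 pairs with a lower member in the gas phase, that member is still the lower in the conductor-like model of acetonitrile in 147, the other one in none, and the call is too close in 10; that count includes this pair.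

On a further pair from this class, no correction is applied: the difference in the gas phase is taken over in the conductor-like model of acetonitrile, and eight times out of ten that misses by 0.7 kcal/mol or less; the ranking is kept in 147 of 157 ranked pairs; single reaction energies are shifted no more than differences in this class: 0.3 kcal/mol against 0.3 kcal/mol in the median; what is measured is the change of medium, not the error of the continuum model.

In this pair the difference changes by 0.5 kcal/mol, within the rule's 0.7 kcal/mol; and the phenoxy member keeps the lower reaction energy from the gas phase to the conductor-like model of acetonitrile.

How often such an estimate holds was counted on some computed cases of the class; for further cases it may hold less often.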